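Which bonds change when the two reactants below combine into a five-membered ring, and how high is the barrier of that step?

One reactant, `[CH:7]#[N+:1][NH-:2]`, is a chain of three heavy atoms: C7 at one end carries a single hydrogen and a triple bond to N1, N1 in the middle bears the formal positive charge and no hydrogen, and N2 at the other end bears the formal negative charge and one hydrogen. The other reactant, `O=C(C(F)(F)F)[CH:5]=[CH2:8]`, is an alkene with two different ends: C8 is a methylene end, while C5 carries one hydrogen and the ketone carbonyl, whose carbon also holds a trifluoromethyl group. The product is `O=C(C(F)(F)F)[C@H:5]1[CH:7]=[N:1][NH:2][CH2:8]1`, a five-membered ring made of C5, C7, N1, N2 and C8.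

The ring as drawn runs C5, C7, N1, N2, C8 and back to C5, so the carbon end of the chain is joined to the alkene carbon that bears the carbonyl, and the nitrogen end is joined to the methylene end. Two bonds form: C7-C5 and N2-C8. C7-N1 drops to a double bond, and C5-C8 drops to a single bond. Neither nitrogen bears a formal charge in the product: N1 holds the double bond to C7, and N2 holds its hydrogen and its single bonds to N1 and C8. The carbonyl and the trifluoromethyl group are unchanged as drawn and stand outside the ring on C5, which is drawn as a stereocentre. All of this belongs to one step: at the transition state the reacting atoms form a ring of five atoms, and the ketone carbonyl is s-cis to the reacting C5-C8 double bond.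

Each number in a solvent rests on single points at the gas-phase geometries, in electronic energy at B3LYP-D3(BJ)/def2-SVP, and is set against the gas phase; the barrier is counted from the complex of the two partners; up to 0.5 kcal/mol counts as about the same. The calculation gives this step a barrier of 5.1 kcal/mol in the gas phase. In the conductor-like model acetonitrile lowers the barrier by 1.6 kcal/mol and toluene lowers it by 0.8 kcal/mol. In SMD acetonitrile lowers the barrier by 1.7 kcal/mol and toluene lowers it by 1.2 kcal/mol. Which of the two continuum models is used, the conductor-like one or SMD, moves the barrier by no more than 0.5 kcal/mol for either solvent. The charges are IAO charges. The labelled atoms are C7, N1 and N2 of the three-atom chain and the alkene carbons C5 and C8; at them C7-C5 and N2-C8 form, C7-N1 drops to a double bond and C5-C8 drops to a single bond. At the transition state the labelled atoms bear 0.20 e less charge, signs aside, than at the reactant end of the path. In every 100 steps computed alike whose labelled atoms bear over 0.10 e less charge, signs aside, at the transition state, acetonitrile in the conductor-like model lowers the barrier in 31, raises it in 33 and leaves it about the same in 36: this step belongs to the 31 with the lower barrier; in SMD acetonitrile lowers this step's barrier.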